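Question: for the shift of the cyano group in `C[N:5]([C:7]#N)[N:3]=[O:6]` from one nitrogen to the next, how does the computed barrier depend on the level of theory at which the energy is evaluated?

N3-C7 forms and N5-C7 breaks. These are the two bonds that carry the step, written in full as `C[N:5]([C:7]#N)[N:3]=[O:6]>>C/[N:5]=[N+:3](\[O-:6])[C:7]#N`. In the starting molecule `C[N:5]([C:7]#N)[N:3]=[O:6]` the nitrogen N5 bears a methyl group, the cyano carbon C7 and the nitroso nitrogen N3, and N3 is joined to O6 by a double bond. In `C/[N:5]=[N+:3](\[O-:6])[C:7]#N` the cyano carbon stands on N3, which now has a formal positive charge, and O6 has a formal negative charge. N3-O6 drops to a single bond, and N5-N3 rises to a double bond. C7 therefore moves between two nitrogens that are themselves bonded to each other. At the saddle point N5, N3 and C7, three of the four labelled atoms, form a ring, while the changing bond N3-O6 lies outside that ring.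

The saddle point and the minima on both sides of it were optimised at B3LYP-D3(BJ)/def2-SVP. All other levels were then applied as single points to these structures. What is open is this: how high is the barrier, what does the dispersion term do to it, and what does each of the other levels do to it?

A convention is needed ahead of any energy: energies are given in electronic energy at B3LYP-D3(BJ)/def2-SVP in the gas phase, unless something else is named, and a barrier is counted from the minimum at the reactant end of the path.

The dispersion term comes as the opening item: at B3LYP-D3(BJ)/def2-SVP, in electronic energy, the D3(BJ) dispersion term moves the barrier, counted from the minimum at the reactant end of the path, by 0.3 kcal/mol, which counts as about the same. Next come the two levels with the triple-zeta basis set. According to the single points, going from B3LYP-D3(BJ)/def2-SVP to M06-2X/def2-TZVP//B3LYP-D3(BJ)/def2-SVP, in electronic energy in the gas phase, raises the barrier, counted from the minimum at the reactant end of the path, by 2.9 kcal/mol. For the remaining level, going from B3LYP-D3(BJ)/def2-SVP to ωB97M-V/def2-TZVP//B3LYP-D3(BJ)/def2-SVP, in electronic energy in the gas phase, raises the barrier, counted from the minimum at the reactant end of the path, by 2.7 kcal/mol.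

Now the barriers themselves can be set side by side: keeping the structures of the saddle point and of the minima on both sides as B3LYP-D3(BJ)/def2-SVP gave them, the barrier in electronic energy above the minimum at the reactant end of the path in the gas phase is 67.5 kcal/mol at B3LYP-D3(BJ)/def2-SVP, 67.3 kcal/mol at B3LYP/def2-SVP, 70.4 kcal/mol at M06-2X/def2-TZVP and 70.3 kcal/mol at ωB97M-V/def2-TZVP.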